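The forecaster could see the two drawn structures, the list of bonds that change, and the method to be used. It could see no energy, no distance and no bond order from the calculation.

The reactant is `C/[CH:4]=[C:8](/N)[CH:1](N)[CH:9]=O` and the product is `C[CH:4]([CH:9]=O)/[C:8](N)=[CH:1]\N`. In the reactant the aldehyde carbon C9 is bonded to C1, which also bears an amino group. C8, next to C1, bears the second amino group and is double-bonded to C4, the carbon that bears the methyl group. In the product C9 is bonded to C4. Between the two drawings C9-C1 breaks and C4-C9 forms. C4-C8 drops to a single bond, and C8-C1 rises to a double bond. The four reacting atoms C1, C8, C4 and C9 form a ring of four atoms at the transition state.

The forecaster reasoned that a shift of this kind on a plain hydrocarbon frame would be costly, because the migrating carbon could not overlap well with both termini at once. It thought that the two amino groups would act as strong donors and that the formyl carbon would act as a good acceptor. The forecaster argued that the transition state could therefore separate charge, with positive character expected on the three-carbon unit and negative character expected on the formyl group. It expected this polarisation to bring the barrier down, though not to the level that an easy pericyclic step would show. The methyl group on C4 was thought to help somewhat as a weak donor.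

On the look of the transition state, the forecaster judged that the two sides should be close in energy, since each would carry one aldehyde and one alkene with amino donors. The forecaster concluded that the transition state should be central. It expected both changing bonds to be stretched to roughly the same extent, with the breaking bond guessed a shade shorter than the forming one.

Now the geometry. At the saddle point the calculation gives 1.89 Å for C9-C1 and 1.89 Å for C4-C9 at the transition state. For what follows, charges are IAO charges and bond orders are Wiberg bond orders in the IAO basis, at B3LYP-D3(BJ)/def2-SVP on the data set's geometries. The calculation gives a C9-C1 bond order of 0.53 at the transition state and a C4-C9 bond order of 0.53. On how much each has changed: C9-C1 has made 46% of its change in bond order, and C4-C9 has made 55% of its change in bond order. For the pair: the two forming and breaking bonds have made 50% of their change in bond order on average. Within the three-carbon unit the calculation gives a C4-C8 bond order of 1.17 and a C8-C1 bond order of 1.14. On the polarisation, the calculation gives a charge of 0.22 e on C9, a charge of -0.19 e on C4 and a charge of -0.11 e on C1.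

The remaining question is the height of the barrier. A word on conventions: barriers are counted from the reactant as the data set optimised it on its own; unless something else is named they are given in electronic energy, in the gas phase, at B3LYP-D3/TZVP. The RGD1 data set gives the energies, at B3LYP-D3/TZVP; ours, on the set's geometries, are the bond orders and charges, at B3LYP-D3(BJ)/def2-SVP; the set assigned the saddle point to this reaction with a trained classifier, and it reports no path followed from it at a DFT level. The data set lists this step in the opposite direction: the side told here as the reactant is the one that it lists as the product, and the barrier told here is counted from the data set's own energies of the saddle point and of that side. The calculation gives a 48.5 kcal/mol barrier in electronic energy at B3LYP-D3/TZVP in the gas phase (above the reactant as the data set optimised it on its own). For the back reaction it gives a 49.1 kcal/mol reverse barrier in electronic energy at B3LYP-D3/TZVP in the gas phase (above the product as the data set optimised it on its own). Between the two sides it gives a -0.5 kcal/mol reaction energy in electronic energy at B3LYP-D3/TZVP in the gas phase (between the molecules of the two sides, each as the data set optimised it on its own).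

On the barrier: the blind forecast of 32.0 kcal/mol for the barrier in electronic energy at B3LYP-D3/TZVP in the gas phase (above the reactant as the data set optimised it on its own) was 16.5 kcal/mol too low. On the position of the transition state: the blind forecast that the transition state would be central holds: this is a central transition state. On the breaking bond: the blind forecast of 2.12 Å for C9-C1 at the transition state was 0.23 Å too long. On the forming bond: the forecast of 2.18 Å for C4-C9 was 0.29 Å too long.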